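Which bonds have to be made and broken in `CC(=O)[N-:3][N+:4](C)=[CH2:5].CC(=O)N[CH:1]=[CH2:8]>>CC(=O)N[C@H:1]1[CH2:5][N:4](C)[N:3](C(C)=O)[CH2:8]1`?

Two bonds have to be made: C5-C1 and N3-C8. As drawn, from left to right, this step is a 1,3-dipolar cycloaddition of an azomethine imine to an alkene. Take the left side one molecule at a time. In the dipole, `[CH2:5]=[N+:4](C)[N-:3]C(C)=O`, the reacting atoms are N3, N4 and C5. N3 carries the formal negative charge and an acetyl group, N4 carries the formal positive charge and a methyl group, and C5 is a methylene end joined to N4 by a double bond. The other molecule, `[CH2:8]=[CH:1]NC(C)=O`, is the alkene: C1 and C8 are joined by a double bond, C1 bears an acetamido group and one hydrogen, and C8 is a methylene end.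

On the right side stands one molecule, `CC(=O)N[C@H:1]1[CH2:5][N:4](C)[N:3](C(C)=O)[CH2:8]1`, which holds a saturated ring of five atoms. The new bond C5-C1 joins the methylene end of the dipole to the alkene carbon bearing the acetamido group. The new bond N3-C8 joins the nitrogen bearing the acetyl group to the methylene end of the alkene. As for what is broken, no atoms part company entirely: C5-N4 drops to a single bond, and C1-C8 drops to a single bond. N3 and N4 carry no formal charge in the product. C1 is a stereocentre there, drawn with one configuration.

In this class two molecules become one; the level is B3LYP-D3(BJ)/def2-SVP in the gas phase, for geometries and harmonic frequencies too; both reaction energies are differences between the separate, relaxed molecules of the two sides, product side less reactant side; free energies are for ideal gases at 298.15 K, each species at 1 atm. This step has an electronic reaction energy of -42.9 kcal/mol; in free energy it stands at -24.5 kcal/mol: a correction of +18.4 kcal/mol. By itself the entropy term is +15.0 kcal/mol: of two molecules' translation and rotation only one molecule's is left in the product; the rest of the correction, +3.4 kcal/mol, is zero-point energy and thermal enthalpy. Over all 22,021 computed steps in which two molecules become one, whatever their class, none larger than 28 non-hydrogen atoms, the correction has a median of +18.1 kcal/mol, and four in five lie between +16.1 kcal/mol and +19.7 kcal/mol; for a step whose class is not counted, that gives: electronic reaction energy plus 18.1 kcal/mol, margin 2.0 kcal/mol. The margin is too narrow for some kinds of joining, though, whose correction is only about 15 kcal/mol. For the 238 steps counted in this class alone the correction has a median of +18.7 kcal/mol and spans +17.7 kcal/mol to +19.7 kcal/mol in four cases of five; the step told here stands inside that range. With the class known, add 18.7 kcal/mol to a further step's electronic reaction energy to get the one in free energy, with a margin of 1.0 kcal/mol (how far that range reaches from its median); the two margins come from how far the corrections scatter; the error of the level itself is in neither. The coarser rule, worked on this step, gives -24.8 kcal/mol where the calculation has -24.5 kcal/mol: 0.3 kcal/mol apart, inside the coarser rule's margin of 2.0 kcal/mol. By the class's median, -42.9 kcal/mol plus 18.7 kcal/mol, the estimate for this step is -24.2 kcal/mol: a gap of 0.3 kcal/mol to the computed -24.5 kcal/mol, inside the class's margin of 1.0 kcal/mol; on this step neither rule is the closer.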